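Which groups sit on or next to the reacting atoms? The drawing has to answer that first: `O(c1ccc(c([c:8]1)OC)N1CCN(CC1)CCCNc1c(C(=O)N(C)C)cccn1)C[CH:9]=[CH2:4]>>C(=O)(N(C)C)c1cccnc1NCCCN1CCN(CC1)c1ccc2[c:8]([C@H:9]([CH2:4])CO2)c1OC`. C8 is a ring carbon that carries the radical, and its two ring neighbours bear the methoxy group and the allyl ether oxygen. C9 is the inner alkene carbon of that allyl group, and C4 is its terminal methylene. The drawing shows an attack of an aryl radical on an allyl group that closes a five-membered ring. What has to change? The C9-C8 bond forms, and C4-C9 becomes single. In the product C4 carries the radical.

How easy should this be? From the structures one would expect an aryl radical on C8 to be highly reactive and a short tether to reach C9 with ease, so the intrinsic barrier should be small. The forecaster reasoned that the nearby oxygens would make the radical somewhat more electrophilic and favour attack on the alkene. It reasoned that closing the ring would freeze a few rotations of the allyl chain and add a small free energy penalty. The forecaster reasoned that a strongly exothermic step should have an early transition state with a long forming bond.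

What has to be known next is a distance: how far apart are C9 and C8 at the saddle point? The optimised saddle point shows C9-C8 measuring 2.25 Å in the transition structure, against C9-C8 measuring 1.52 Å at the end of the path. The blind guess of 2.33 Å for C9-C8 at the transition state is 0.08 Å longer than the calculated value. And the alkene bond? The calculation gives a C4-C9 separation of 1.32 Å in the path's first minimum, C4-C9 measuring 1.35 Å in the transition state and C4-C9 measuring 1.48 Å at the end of the path.

What does the step cost in energy? The zero is the path's first minimum, in gas-phase free energy (298 K and 1 atm, low modes after Grimme). The source of the energies and geometries is a neural network potential named OrbMol v2. The reactant faces a 3.4 kcal/mol barrier. The blind guess of 6.0 kcal/mol for the barrier lies 2.6 kcal/mol over the calculated value. And the energy balance of the whole step? The computation yields a reaction energy of -30.0 kcal/mol from one end of the path to the other. The path was traced from one starting conformer. The potential aims to copy ωB97M-V with def2-TZVPD.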